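`C=[C:3](C[O:5][CH:7]=O)[NH:8]N`

Which bonds have to be made and which broken among N8, C7, O5 and C3 is read from the reaction as drawn: `C=[C:3](C[O:5][CH:7]=O)[NH:8]N>>C=[C:3]1C[O:5]1.N[NH:8][CH:7]=O`. In this step, as in every member of its class, a carbon-nitrogen bond forms, a carbon-oxygen bond forms, a carbon-nitrogen bond breaks and a carbon-oxygen bond breaks; the members are steps that start from one molecule, all from two public data sets and recomputed here. For the class it counts which bonds change and which of them share an atom, nothing else in the molecule; no member has more than 9 non-hydrogen atoms. The reactant `C=[C:3](C[O:5][CH:7]=O)[NH:8]N` is a single open chain with a formate ester at one end and a hydrazine unit at the other. C3 bears no hydrogen: it carries a terminal methylene group through its double bond, a methylene carbon that leads to O5, and N8. N8 carries one hydrogen and an amino group. O5 stands between that methylene carbon and C7, and C7 carries one hydrogen and a doubly bonded oxygen. N8-C7 forms and C7-O5 breaks, and the formyl carbon C7 exchanges O5 for N8 as its partner. C3-O5 forms and N8-C3 breaks, and C3 exchanges N8 for O5. At the saddle point N8, C7, O5 and C3 make up a ring of four atoms. One molecule gives two: `C=[C:3]1C[O:5]1`, new in its ring of three atoms, where O5 now bears two ring carbons, and `N[NH:8][CH:7]=O`, a formyl hydrazine, where N8 now bears C7. The two barriers are taken from the minimum at the reactant end of the path; one level serves throughout, B3LYP-D3(BJ)/def2-SVP in the gas phase, for geometries and harmonic frequencies too; in this class one molecule passes through the saddle point. At absolute zero the vibrations still hold energy, the zero-point energy; its change up to the saddle point corrects the electronic barrier. In electronic energy the barrier is 87.2 kcal/mol, with zero-point energy 84.4 kcal/mol: this step's correction comes to -2.8 kcal/mol. -4.0 kcal/mol is the median correction over 104 of the class's steps, and -4.6 kcal/mol to -2.8 kcal/mol holds four in five of them; the step told here lies at the upper end of that range. The rule to carry over: electronic barrier less 4.0 kcal/mol gives the barrier with zero-point energy, within 1.2 kcal/mol for at least four in five counted steps. 87.2 kcal/mol less 4.0 kcal/mol leaves 83.2 kcal/mol; computed: 84.4 kcal/mol; the gap, 1.2 kcal/mol, lies inside the margin.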